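At the top of this step, which of two carbons has hold of the hydrogen in transit? Here is the step on the board: `c1cncc([C:3]#[N+:10][N-:7][C:8]2=[C:4]([CH3:1])CCC2)c1>>c1cncc(/[CH:3]=[N:10]/[N:7]=[C:8]2/CCC[C:4]2=[CH2:1])c1`. The step drawn here, read from left to right, is a [1,6] shift of hydrogen from a methyl group, cis to the dipole on the far carbon of the vinyl group, to the nitrile carbon of an N-vinyl nitrile imine, giving an azine. This shift is one of two rival steps of this nitrile imine, and this calculation does not show it to beat the other, ring closure to a 4H-pyrazole.

Let us read the left-hand structure slowly. We see a pyridine ring and a five-membered carbon ring, linked through a chain of two nitrogens. C3 stands on the pyridine ring and is drawn triple-bonded to N10, which bears the formal plus charge. N7 bears the formal minus charge and is joined to C8, a ring carbon. C8 is double-bonded to C4, and C4 carries the methyl carbon C1, with H1 on it. On the right-hand side, H1-C3 forms and H1-C1 breaks. The bonds between are redrawn: C1-C4 rises to a double bond, C8-N7 rises to a double bond, C4-C8 drops to a single bond, and N10-C3 goes from triple to double.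

So we have three questions for the saddle point. How much of each bond to H1 exists there? What has the chain between C1 and C3 done by then? Does H1 change its charge on the way?

Take the ends of the path to begin with: the optimised structures have H1-C1 at 1.11 Å at the reactant end of the path and H1-C3 at 1.10 Å at the product end of the path. Between them we find 1.38 Å for H1-C3 and 1.35 Å for H1-C1 at the transition state. For the bonds themselves we need a scale: the charges are IAO charges and the bond orders are of Wiberg's kind, in the IAO basis, at B3LYP-D3(BJ)/def2-SVP. The hydrogen sits with a bond order of 0.43 for H1-C3 at the transition state and a bond order of 0.49 for H1-C1. H1-C3 has made 46% of its change in bond order, and H1-C1 has made 48% of its change in bond order. That gives our opening answer: H1-C1 and H1-C3 are about equally far along at the transition state.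

The chain carries a bond order of 1.28 for C1-C4 at the transition state and a bond order of 1.29 for C8-N7. Beside them stand a bond order of 1.46 for C4-C8 and a bond order of 1.88 for N10-C3.

As for the charge, the calculation has a charge of 0.13 e on H1 at the reactant end of the path and a charge of 0.12 e on H1 at the transition state.

Where does this place the saddle point on the path? This is a central transition state, with a synchronicity of 0.98 at the transition state. Along the path the bonds change in one stage.

How high is it? The level is PBE0-D3(BJ)/def2-TZVP//B3LYP-D3(BJ)/def2-SVP in the gas phase, the energies are given in free energy (low modes after Grimme, 1 atm) and a barrier is counted from the minimum at the reactant end of the path, unless something else is named. The climb is a barrier that comes to 20.9 kcal/mol above the minimum at the reactant end of the path, in free energy (low modes after Grimme, 1 atm) at PBE0-D3(BJ)/def2-TZVP//B3LYP-D3(BJ)/def2-SVP in the gas phase.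

And with a continuum of acetonitrile around the molecule? Going from the gas phase to the SMD (solvation model based on density) continuum model of acetonitrile at B3LYP-D3(BJ)/def2-SVP, in electronic energy, moves the barrier, counted from the reactant at its lowest located minimum, by 0.2 kcal/mol: the two values count as about the same.

Where does the step end? The azine lies at the close of the path, with a reaction energy that comes to -22.6 kcal/mol between the minima at the two ends of the path, in free energy (low modes after Grimme, 1 atm) at PBE0-D3(BJ)/def2-TZVP//B3LYP-D3(BJ)/def2-SVP in the gas phase. For steps of this kind the more reliable ωB97M-V/def2-TZVP puts the reaction energy about 6 kcal/mol lower than PBE0-D3(BJ)/def2-TZVP does, which would make it about -29 kcal/mol in free energy for this step.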